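Bonds to make and break in `[H]/[N:1]=[CH:9]/N.C[C:3]1([NH2:7])C[CH2:2]1>>[H]/[N:7]=[C:3](\C)C[CH2:2][CH:9](N)[NH2:1]`: C9-C2 and N1-H7 form, C2-C3 and N7-H7 break. Its class: steps of two public data sets, computed anew, in which bonds between the same elements form, break and change their order in the same pattern.

One reactant is formamidine, a single carbon between two nitrogens. C9 bears a hydrogen and an amino group and is double-bonded to N1, which bears one hydrogen. The amino group on C9 has no bond on the list of changes. The other reactant is a cyclopropane with three ring carbons: C3, C2 and one unlabelled methylene. C3 is the substituted ring carbon. It bears a methyl group and an amino group whose nitrogen is N7, and H7 is one of the two hydrogens on N7. C2 is a methylene with two hydrogens. Neither molecule carries a formal charge as drawn.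

C2-C3 breaks, so the ring opens. C2 keeps its two hydrogens and its bond to the unlabelled methylene, and its new partner is C9. H7 changes partner in the same step, from N7 to N1. C3-N7 rises to a double bond, and C9-N1 drops to a single bond. At the saddle point the reacting atoms form a ring of six atoms, running C9, C2, C3, N7, H7, N1.

The product is an open chain with two new features. One is an imine at C3, with one hydrogen left on N7 and the methyl group still on C3. The other is C9, which now bears a hydrogen and two amino groups, one of them built from N1 and H7.

Gas phase, electronic energies, barriers from the separated molecules; the geometries come from B3LYP-D3(BJ)/def2-SVP. The barrier of this step: 51.8 kcal/mol at M06-2X/def2-TZVP; 51.0 kcal/mol at ωB97M-V/def2-TZVP; the move, -0.8 kcal/mol. Its class, 88 steps computed alike, has a median of +1.9 kcal/mol for that change, with eight of ten from +0.4 kcal/mol to +2.6 kcal/mol: this step lies under the lower end of that span. What to allow for on a next step of this class computed alike: 1.5 kcal/mol around the barrier at M06-2X/def2-TZVP with the class's median added, as in eight of ten or more of these steps. For this step the sum did not come within the allowance: 53.7 kcal/mol, 2.7 kcal/mol from its barrier at ωB97M-V/def2-TZVP; taken as it is, the barrier at M06-2X/def2-TZVP misses that at ωB97M-V/def2-TZVP by 0.8 kcal/mol; this step is itself among the 88 steps counted.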